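`N/[C:5](=[CH:1]/O)[CH2:3][CH:7]=O`

Question: what does replacing the hydrogen on C7 by a hydroxy group do to the barrier of this shift of C7 along the carbon chain, and what does each transition state look like?

Read the structures as drawn. In `N/[C:5](=[CH:1]/O)[CH2:3][CH:7]=O` the central carbon C5 bears an amino group, C1 bears a hydroxy group, and the methylene carbon C3 bears the carbonyl carbon C7. C1-C7 forms and C3-C7 breaks. C5-C1 drops to a single bond and C3-C5 rises to a double bond, giving `N[C:5]([C@H:1](O)[CH:7]=O)=[CH2:3]`. The reacting atoms form a ring of four atoms at the transition state. The second member, `N/[C:5](=[CH:1]/O)[CH2:3][C:7](=O)O`, has a hydroxy group on C7 where the other has hydrogen. The varied group therefore sits directly on the atom that gains one bond and gives up another.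

The forecaster pictured C7 as an electrophile attacked by the enol carbon. It reasoned that a formyl carbon should accept the new bond readily. The forecaster argued that the hydroxy oxygen would donate its lone pair into the carbonyl group, and that this donation would have to be given up at the bridging geometry. It therefore expected the hydrogen member to have the lower barrier, by a moderate margin.

As convention, energies are given in electronic energy at ωB97M-V/def2-TZVP//B3LYP-D3(BJ)/def2-SVP in the gas phase, unless something else is named, and a barrier is counted from the minimum at the reactant end of the path. On the direction: the blind forecast that the hydrogen member would have the lower barrier holds: the barrier in electronic energy above the minimum at the reactant end of the path at ωB97M-V/def2-TZVP//B3LYP-D3(BJ)/def2-SVP in the gas phase for the hydroxy member, 56.9 kcal/mol, is higher than that for the hydrogen member, 41.6 kcal/mol. The blind forecast of 4.0 kcal/mol for the gap by which the hydrogen member would lie below the other, both barriers taken in electronic energy above the minimum at the reactant end of the path at ωB97M-V/def2-TZVP//B3LYP-D3(BJ)/def2-SVP in the gas phase, came out 11.3 kcal/mol too small. From one member to the other, the barrier in electronic energy above the minimum at the reactant end of the path at ωB97M-V/def2-TZVP//B3LYP-D3(BJ)/def2-SVP in the gas phase of the hydroxy member lies 15.3 kcal/mol above that of the hydrogen member.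

Now the transition states, for which the charges are IAO charges and the bond orders are of Wiberg's kind, in the IAO basis, at B3LYP-D3(BJ)/def2-SVP. The two bonds at C7 come up at once. In the calculation, at the transition state of the hydrogen member, C3-C7 is less advanced than C1-C7. Likewise, at the transition state of the hydroxy member, C7-C1 is further along than C3-C7. As to how evenly the bonds change, the synchronicity at the transition state of the hydrogen member, 0.70, is larger than that at the transition state of the hydroxy member, 0.58. On the migrating carbon itself, the charge on C7 at the transition state of the hydroxy member, 0.46 e, is more positive than that at the transition state of the hydrogen member, 0.19 e. Beyond these, the two members are about the same in the mean share of their change in bond order that the two forming and breaking bonds have made, the charge on C3 and the charge on C1, all at the transition state, and the transition state is central in both members. Where the step ends is the remaining point: the reaction energy in electronic energy between the minima at the two ends of the path at ωB97M-V/def2-TZVP//B3LYP-D3(BJ)/def2-SVP in the gas phase for the hydroxy member, -0.1 kcal/mol, is higher than that for the hydrogen member, -2.9 kcal/mol.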